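The question is how high the barrier stands for the rearrangement `C[C:1](C)([C:6]#N)[CH2:2][O:3]O>>C[C:1](C)([O:3]O)[CH2:2][C:6]#N` and what its transition state looks like.

On seeing the two structures, the forecaster reasoned that two groups would trade places between adjacent carbons in a single motion. The drawn structures give the atoms for this. C1 carries two methyl groups, the cyano group through C6 and the methylene carbon C2, and C2 carries the hydroperoxy group through O3. In the product O3 stands on C1 and C6 stands on C2. So C2-C6 and C1-O3 form, while C1-C6 and C2-O3 break.

The forecaster pictured both migrating groups bridging the two carbons at once. The forecaster argued that two sigma bonds would be partly broken while two new ones would be only partly formed. It thought the cyano group should bridge reasonably well through its carbon, and the oxygen should help somewhat through a lone pair. It concluded that the joint demand would still keep the barrier above what a single shift would cost. The forecaster assumed a symmetric swap between two nearly balanced ends, and it concluded that the transition state would be central. The forecaster reasoned that a bridging carbon and a bridging oxygen would sit at similar distances, so the breaking C1-C6 and the forming C1-O3 should come out alike.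

The calculation locates a transition state with a single imaginary frequency of 782i cm-1. What follows is electronic energy at ωB97M-V/def2-TZVP on geometries from B3LYP-D3(BJ)/def2-SVP in the gas phase wherever nothing else is named, with each barrier counted from the minimum at the reactant end of the path. For the exchange of the two groups the calculation gives a 91.4 kcal/mol barrier in electronic energy above the minimum at the reactant end of the path at ωB97M-V/def2-TZVP//B3LYP-D3(BJ)/def2-SVP in the gas phase. The blind forecast of 58.0 kcal/mol for the barrier in electronic energy above the minimum at the reactant end of the path at ωB97M-V/def2-TZVP//B3LYP-D3(BJ)/def2-SVP in the gas phase came out 33.4 kcal/mol too low.

The geometry comes next. On the carbon that keeps the two methyl groups, the reactant end of the path has C1-C6 at 1.47 Å at the reactant end of the path, and the transition state has C1-C6 at 2.34 Å at the transition state. For this breaking bond, the forecast of 1.95 Å for C1-C6 came out 0.39 Å too short. The product end of the path has C1-O3 at 1.43 Å at the product end of the path, and the transition state has C1-O3 at 2.05 Å at the transition state. The forecast of 1.95 Å for C1-O3 came out 0.10 Å too short, which counts as a hit. At the transition state the reacting atoms form a ring of four atoms. Its other two sides are C2-C6 at 2.17 Å and C2-O3 at 1.78 Å.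

How far has each bond come? The charges are IAO charges and the bond orders are of Wiberg's kind, in the IAO basis, at B3LYP-D3(BJ)/def2-SVP. The bond order of C2-O3 at the transition state, 0.46, is larger than that of C1-C6, 0.17, and the bond order of C2-C6 at the transition state, 0.32, and that of C1-O3, 0.32, are about the same. For the two bonds that break, C1-C6 stands at 84% of its change in bond order at the transition state, and C2-O3 stands at 54% of its change in bond order. For the two that form, C2-C6 stands at 29% of its change in bond order, and C1-O3 stands at 32% of its change in bond order. On average the four forming and breaking bonds stand at 50% of their change in bond order. As to the look of the transition state as a whole, the blind forecast that the transition state would be central holds: the transition state is central.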